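In `[Cl:1][C:9][Cl:5].FC(F)(F)OC[C:8]#[CH:7]>>FC(F)(F)OC[C:8]1=[CH:7][C@:9]1([Cl:1])[Cl:5]`, C9 carries two chlorine atoms, Cl1 and Cl5, and nothing else, so it is the carbon of a dichlorocarbene, with two bonds and no hydrogen. The other partner is an alkyne whose triple bond joins C7 and C8. C7 is the terminal carbon and carries one hydrogen. C8 carries a methylene group, and that methylene group is joined to an oxygen atom that bears a trifluoromethyl group. One carbon therefore separates the oxygen from C8, and the two ends of the triple bond carry different groups: a hydrogen on C7 and the ether chain on C8. The methylene group, the oxygen atom and the trifluoromethyl group carry no reaction labels, and their connections are the same on both sides of the drawing.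

The product shows which bonds must change. There, C9 is bonded to both C7 and C8, so C9-C7 and C9-C8 are new bonds. The three carbons C7, C8 and C9 make up a three-membered ring, and the product is a cyclopropene. C7-C8, drawn as a triple bond in the alkyne, is drawn as a double bond in that ring. Cl1 and Cl5 stay on C9, which now has four single bonds: two to chlorine and two to the ring carbons. C7 keeps its hydrogen and C8 keeps the ether chain. Two bonds form, none breaks as drawn, and no atom is lost, so the two partners become one molecule in a single step: one carbon adds across the triple bond.

Each number in a solvent rests on single points at the gas-phase geometries, in electronic energy at B3LYP-D3(BJ)/def2-SVP, and is set against the gas phase; the barrier is counted from the complex of the two partners; up to 0.5 kcal/mol counts as about the same. The calculation finds a barrier of 5.2 kcal/mol in the gas phase. Acetonitrile leaves the barrier unchanged to the tenth of a kcal/mol in the conductor-like model and lowers it by 0.9 kcal/mol in SMD: the first counts as about the same as in the gas phase. Toluene leaves the barrier unchanged to the tenth of a kcal/mol in the conductor-like model and lowers it by 0.7 kcal/mol in SMD: the first counts as about the same as in the gas phase. In the conductor-like model the barrier comes out the same to the tenth of a kcal/mol in acetonitrile and in toluene. By charge is meant the IAO charge. The labelled atoms are C9 with its Cl1 and Cl5 and the alkyne carbons C7 and C8; at them C9-C7 and C9-C8 form, and C7-C8 passes from a triple bond as drawn to a double bond. Signs aside, the labelled atoms bear 0.21 e less charge at the transition state than at the reactant end of the path. Of every 100 of the 7,221 steps computed alike whose labelled atoms bear over 0.10 e less charge, signs aside, at the transition state, acetonitrile in the conductor-like model lowers the barrier in 31, leaves it about the same in 37 and raises it in 32: this step is one of the 37 with about the same barrier; in SMD acetonitrile lowers this step's barrier.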